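Start with the drawing. `C[C:5]1=[C:2](c2ccc(Br)cc2)[CH2:4][S:1](=O)(=O)[CH2:6]1` holds a ring of five atoms: S1 with its two oxygens, the methylene carbons C4 and C6 on either side of it, and C2 and C5 joined by the ring double bond. C2 carries the para-bromophenyl group and C5 carries a methyl group. Neither substituent stands on a carbon bonded to sulfur; each sits right next to one, the aryl ring beside C4 and the methyl beside C6. Going across, C4-S1 and C6-S1 break, C4-C2 and C5-C6 rise to double bonds, and C2-C5 drops to a single bond. That leaves the diene `C=C(C)C(=C)c1ccc(Br)cc1` and `O=S=O`.

As drawn, from left to right, this step is a cheletropic loss of sulfur dioxide from a 3-sulfolene to a diene.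

The forecaster reasoned that both carbon-sulfur bonds would have to stretch before the diene conjugation was established. It thought those bonds would be weak and the departing molecule a very stable closed-shell species. The methyl and aryl groups should help delocalise the developing diene character and slightly ease the climb against an unsubstituted ring. The forecaster expected the aryl effect to be muted by a twisted product diene. The forecaster reasoned that losing two carbon-sulfur single bonds while gaining one pi bond and some extra diene conjugation would leave the reaction uphill in electronic energy. It argued that the free gas molecule would push the step along and that this would go uncounted in that energy.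

The level is ωB97M-V/def2-TZVP//B3LYP-D3(BJ)/def2-SVP in the gas phase and the energies are given in electronic energy, unless something else is named; a barrier is counted from the reactant at its lowest located minimum. The climb from the ring to the saddle point comes out as a 35.0 kcal/mol barrier in electronic energy above the reactant at its lowest located minimum at ωB97M-V/def2-TZVP//B3LYP-D3(BJ)/def2-SVP in the gas phase. The blind forecast of 34.0 kcal/mol for the barrier in electronic energy above the reactant at its lowest located minimum at ωB97M-V/def2-TZVP//B3LYP-D3(BJ)/def2-SVP in the gas phase was 1.0 kcal/mol too low, which counts as a hit. For the far side of the step, the calculation gives a reaction energy of 19.1 kcal/mol in electronic energy between the separate, relaxed molecules of the two sides at ωB97M-V/def2-TZVP//B3LYP-D3(BJ)/def2-SVP in the gas phase. The blind forecast of 10.0 kcal/mol for the reaction energy in electronic energy between the separate, relaxed molecules of the two sides at ωB97M-V/def2-TZVP//B3LYP-D3(BJ)/def2-SVP in the gas phase was 9.1 kcal/mol too low.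

Same saddle point now, other kinds of energy. Zero-point energy is the vibrational energy a molecule keeps even in its lowest state, with every mode still moving. With that term in, the figure becomes a 32.9 kcal/mol barrier in electronic energy with zero-point energy above the reactant at its lowest located minimum at ωB97M-V/def2-TZVP//B3LYP-D3(BJ)/def2-SVP in the gas phase. Enthalpy is the next kind, and there the calculation has a 33.3 kcal/mol barrier in enthalpy above the reactant at its lowest located minimum at ωB97M-V/def2-TZVP//B3LYP-D3(BJ)/def2-SVP in the gas phase. Free energy comes after that, as a 32.1 kcal/mol barrier in free energy (harmonic, 1 atm) above the reactant at its lowest located minimum at ωB97M-V/def2-TZVP//B3LYP-D3(BJ)/def2-SVP in the gas phase. A different treatment of the low modes yields a 32.3 kcal/mol barrier in free energy (low modes after Grimme, 1 atm) above the reactant at its lowest located minimum at ωB97M-V/def2-TZVP//B3LYP-D3(BJ)/def2-SVP in the gas phase. Last switch, the standard state: the harmonic route gives a 32.1 kcal/mol barrier in free energy (harmonic, 1 M) above the reactant at its lowest located minimum at ωB97M-V/def2-TZVP//B3LYP-D3(BJ)/def2-SVP in the gas phase. The route with the other low-mode treatment gives a 32.3 kcal/mol barrier in free energy (low modes after Grimme, 1 M) above the reactant at its lowest located minimum at ωB97M-V/def2-TZVP//B3LYP-D3(BJ)/def2-SVP in the gas phase.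

Back to electronic energy, with the geometries left alone and only the level swapped. With the saddle point and the minima on both sides kept as optimised at B3LYP-D3(BJ)/def2-SVP, the barrier in electronic energy above the reactant at its lowest located minimum in the gas phase comes to 20.4 kcal/mol at B3LYP-D3(BJ)/def2-SVP, 34.4 kcal/mol at PBE0-D3(BJ)/def2-TZVP, 35.6 kcal/mol at ωB97X-D/def2-TZVP and 35.0 kcal/mol at ωB97M-V/def2-TZVP. Now the shifts, starting from the geometry's own level. Going from B3LYP-D3(BJ)/def2-SVP to PBE0-D3(BJ)/def2-TZVP//B3LYP-D3(BJ)/def2-SVP, in electronic energy in the gas phase, raises the barrier, counted from the reactant at its lowest located minimum, by 13.9 kcal/mol. Beside that stands a second shift: going from B3LYP-D3(BJ)/def2-SVP to ωB97X-D/def2-TZVP//B3LYP-D3(BJ)/def2-SVP, in electronic energy in the gas phase, raises the barrier, counted from the reactant at its lowest located minimum, by 15.2 kcal/mol.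

Solvent comes last. For acetonitrile, going from the gas phase to a conductor-like polarizable continuum model of acetonitrile at B3LYP-D3(BJ)/def2-SVP, in electronic energy, raises the barrier, counted from the reactant at its lowest located minimum, by 2.2 kcal/mol. Acetonitrile once more: going from the gas phase to the SMD (solvation model based on density) continuum model of acetonitrile at B3LYP-D3(BJ)/def2-SVP, in electronic energy, raises the barrier, counted from the reactant at its lowest located minimum, by 2.7 kcal/mol. Toluene is the other solvent, where going from the gas phase to a conductor-like polarizable continuum model of toluene at B3LYP-D3(BJ)/def2-SVP, in electronic energy, raises the barrier, counted from the reactant at its lowest located minimum, by 1.3 kcal/mol. Toluene once more: going from the gas phase to the SMD (solvation model based on density) continuum model of toluene at B3LYP-D3(BJ)/def2-SVP, in electronic energy, raises the barrier, counted from the reactant at its lowest located minimum, by 1.7 kcal/mol.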